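Let us put the step on the board and read it from left to right: `CO[C@@H:8]1[C:5](=O)[CH:2]=[C:6]1OC(C)=O>>CO/[CH:8]=[C:6](\OC(C)=O)[CH:2]=[C:5]=O`. C5-C8 breaks. C5-C2 rises to a double bond, C6-C8 rises to a double bond, and C2-C6 drops to a single bond. The ring on the left has four atoms. On the right the same carbons stand in an open chain, in the order C8, C6, C2, C5. C8 carries the methoxy group and C6 the acetoxy group, and both stay where they are. C5 keeps its oxygen, so on the right it has double bonds to C2 and to that oxygen.

The step drawn here, read from left to right, is an electrocyclic ring opening of a cyclobutenone to a vinylketene.

How high is the saddle point between these two structures? What happens to that number as we go from one kind of energy to the next? And where does the open chain end up relative to the ring?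

Now we agree on what we write: what follows is electronic energy at ωB97M-V/def2-TZVP on geometries from B3LYP-D3(BJ)/def2-SVP in the gas phase wherever nothing else is named, with each barrier counted from the reactant at its lowest located minimum. With that agreed, the saddle point carries a barrier of 25.3 kcal/mol in electronic energy above the reactant at its lowest located minimum at ωB97M-V/def2-TZVP//B3LYP-D3(BJ)/def2-SVP in the gas phase.

Now we walk through the kinds of energy, one at a time, on this same saddle point. Zero-point energy comes in next, and the calculation has a barrier of 23.8 kcal/mol in electronic energy with zero-point energy above the reactant at its lowest located minimum at ωB97M-V/def2-TZVP//B3LYP-D3(BJ)/def2-SVP in the gas phase. Seen as a shift, going from electronic energy to electronic energy with zero-point energy at B3LYP-D3(BJ)/def2-SVP in the gas phase lowers the barrier, counted from the reactant at its lowest located minimum, by 1.6 kcal/mol. Thermal terms enter with enthalpy, where we write a barrier of 23.8 kcal/mol in enthalpy above the reactant at its lowest located minimum at ωB97M-V/def2-TZVP//B3LYP-D3(BJ)/def2-SVP in the gas phase. Free energy is the next entry on the board, with a barrier of 23.8 kcal/mol in free energy (harmonic, 1 atm) above the reactant at its lowest located minimum at ωB97M-V/def2-TZVP//B3LYP-D3(BJ)/def2-SVP in the gas phase.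

The treatment of low modes after Grimme places each vibration's entropy between that of a harmonic oscillator and that of a free rotor, closer to the rotor the softer the vibration, while zero-point energy and enthalpy stay harmonic. With those low modes the entry becomes a barrier of 23.8 kcal/mol in free energy (low modes after Grimme, 1 atm) above the reactant at its lowest located minimum at ωB97M-V/def2-TZVP//B3LYP-D3(BJ)/def2-SVP in the gas phase.

The last thing to vary is the standard state. For the harmonic modes we now write a barrier of 23.8 kcal/mol in free energy (harmonic, 1 M) above the reactant at its lowest located minimum at ωB97M-V/def2-TZVP//B3LYP-D3(BJ)/def2-SVP in the gas phase. For the Grimme modes the board carries a barrier of 23.8 kcal/mol in free energy (low modes after Grimme, 1 M) above the reactant at its lowest located minimum at ωB97M-V/def2-TZVP//B3LYP-D3(BJ)/def2-SVP in the gas phase.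

That leaves the other end of the path, the open chain on the right. The step ends with a reaction energy in electronic energy between the minima at the two ends of the path at ωB97M-V/def2-TZVP//B3LYP-D3(BJ)/def2-SVP in the gas phase that comes to 2.7 kcal/mol. The calculation also returns a reaction energy in electronic energy between the minima at the two ends of the path at B3LYP-D3(BJ)/def2-SVP in the gas phase that comes to -0.7 kcal/mol.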